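`COC(=O)[C:1]1=[C:8](C(F)(F)F)[N:3](C)[C:4](=[O:10])[C:7]1=O>>COC(=O)[C:1](/[C:8](C(F)(F)F)=[N:3]/C)=[C:7]=O.[C-:4]#[O+:10]`

`COC(=O)[C:1]1=[C:8](c2ccccc2)[N:3](C)[C:4](=[O:10])[C:7]1=[O:2]>>COC(=O)[C:1](/[C:8](c1ccccc1)=[N:3]/C)=[C:7]=[O:2].[C-:4]#[O+:10]`

The two reactions shown share their class: either one, taken from left to right as drawn, is a loss of carbon monoxide from a pyrrole-2,3-dione to an imidoylketene.

The trifluoromethyl member and the phenyl member start from a ring of the same five atoms, C1, C8, N3, C4 and C7, and both have carbon monoxide on the right-hand side. The left-hand side of each holds one molecule: in its ring, N3 carries a methyl group, C4 and C7 are neighbouring carbonyl carbons, C1 carries the methyl ester group, and a double bond joins C1 and C8. The right-hand side holds two molecules: carbon monoxide, made up of C4 and O10, and an open-chain imidoylketene, in which C1 is bonded to the ketene carbon C7 and to C8. The ring is gone: N3-C4 breaks and C4-C7 breaks. No bond on the right-hand side joins two atoms that were unconnected on the left-hand side. N3-C8 rises to a double bond. C7-C1 rises to a double bond. C1-C8 drops to a single bond. C4-O10 rises to a triple bond. The one group that is changed is the substituent on C8: a trifluoromethyl group in the trifluoromethyl member, a phenyl group in the phenyl member. On each side this group sits directly on C8, an atom whose bonds to C1 and N3 change order, and next to N3, one end of the broken N3-C4 bond.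

Lower means further towards the negative; at 1.0 kcal/mol or less apart, two reaction energies are too close to call; the same structures, those optimised in the gas phase, are used in both media; the four reaction energies are electronic energies, computed at B3LYP-D3(BJ)/def2-SVP; a reaction energy is, for both members, the difference between the separate, relaxed molecules of the two sides, left-hand side subtracted from right-hand side.

The trifluoromethyl member's reaction energy in the gas phase amounts to 35.2 kcal/mol, the phenyl member's to 40.4 kcal/mol: the trifluoromethyl member is lower in reaction energy by 5.2 kcal/mol.

In a conductor-like polarizable continuum model of acetonitrile the reaction energy of the trifluoromethyl member is 38.9 kcal/mol and that of the phenyl member 45.6 kcal/mol; the trifluoromethyl member's reaction energy is the lower of the two, by 6.7 kcal/mol.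

Subtracting the trifluoromethyl member's reaction energy from the phenyl member's gives the energy of a formal exchange: the phenyl member's reaction forwards, the trifluoromethyl member's backwards.

As the medium changes, the trifluoromethyl member's reaction energy shifts by +3.7 kcal/mol, the phenyl member's by +5.2 kcal/mol; that takes the difference from +5.2 kcal/mol to +6.7 kcal/mol: a change of 1.5 kcal/mol.

The count for this class covers 202 pairs built from 139 reactions: the median shift of a reaction energy is 4.5 kcal/mol in size, the median change of a difference 0.7 kcal/mol; eight in ten differences change by 1.6 kcal/mol or less; for the 150 pairs that can be ranked in the gas phase, the ranking in the conductor-like model of acetonitrile is the same in 135, reversed in none and too close to call in 15; this pair is part of that count.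

For one more pair from the class, no correction is applied: the difference in the gas phase is taken over in the conductor-like model of acetonitrile, and eight times out of ten that misses by 1.6 kcal/mol or less; the ranking is kept in 135 of 150 ranked pairs; for a single reaction energy the median shift is 4.5 kcal/mol, two times the difference's 0.7 kcal/mol or more; whether the continuum model is right in itself, these counts do not say.

This pair's own difference changes by 1.5 kcal/mol between the two settings, within the rule's 1.6 kcal/mol; and the trifluoromethyl member keeps the lower reaction energy from the gas phase to the conductor-like model of acetonitrile.

How often such an estimate holds was counted on some computed cases of the class; for further cases it may hold less often.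

With the geometries unchanged, a better level, ωB97M-V/def2-TZVP, gives gas-phase reaction energies of +24.4 kcal/mol for the trifluoromethyl member and +29.4 kcal/mol for the phenyl member.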